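Take a benzene ring and look at two neighbouring positions: what sits on them? Here is the reaction as drawn: `O=Cc1cccc[c:1]1[N+:4]#[C-:9]>>O=Cc1cccc[c:1]1[C:9]#[N:4]`. On the left, ring carbon C1 carries an isocyano group through N4, and the ring carbon next to C1 carries a formyl group. As drawn, from left to right, this step is a rearrangement of an isocyanide to a nitrile.

What does the reactant look like around its reacting atoms? C1 is one of the six carbons of the ring, bonded to two ring neighbours and to N4. The chain leaving the ring runs from C1 to N4 to C9. N4 has two neighbours, C1 and C9, and carries a formal positive charge. C9 is a terminal atom: its one neighbour is N4, joined to it by a triple bond, and it carries a formal negative charge. The two charges sit on adjacent atoms, and the molecule as a whole is neutral.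

What about the formyl group? Its carbon is bonded to the ring carbon next to C1, and it bears a hydrogen and a double bond to oxygen. This group has no label in the reaction.

Which bonds change? C1-C9 forms, and C1-N4 breaks. The atoms on the two sides are the same, and N4 and C9 stay joined by a triple bond. What is new in the product? C1 now bears C9, N4 is the terminal atom of a cyano group, and both formal charges are gone. The formyl group stands on the same ring carbon on both sides as drawn.

On geometries from B3LYP-D3(BJ)/def2-SVP throughout: electronic energies in the gas phase, with barriers from the reactant at its lowest located minimum. This step's barrier is 42.0 kcal/mol at B3LYP/def2-SVP and 42.3 kcal/mol at B3LYP-D3(BJ)/def2-SVP: it moves by +0.3 kcal/mol. The 192 steps of its class computed alike show +0.2 kcal/mol in the median for that change, eight of ten between -0.1 kcal/mol and +0.4 kcal/mol: this step lies inside that span. The class's median move, +0.2 kcal/mol, is small: what counts on a next step of this class computed alike is the allowance: the barrier at B3LYP/def2-SVP with the median added came within 0.3 kcal/mol of the barrier at B3LYP-D3(BJ)/def2-SVP in eight of ten or more of these steps. Held against this step: the sum, 42.2 kcal/mol, lies 0.1 kcal/mol from the barrier at B3LYP-D3(BJ)/def2-SVP, 42.3 kcal/mol: inside the allowance.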